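The ring of atoms in which the bonds change has four members at the saddle point of `[H]/N=[C:7](\N)[O:3]N.C[CH:9]=[CH2:5]>>[H]/N=[C:7](\N)[CH2:5][C@H:9](C)[O:3]N`. Its members are C5, C7, O3 and C9.

What does each partner bring to that ring? In the first molecule, C7 carries a doubly bonded nitrogen, an amino nitrogen and O3, and O3 in turn carries a second amino nitrogen. In the alkene, the methyl group stands on C9, and C5 is the methylene end.

Which bonds change in this step? Two bonds form, C5-C7 and C9-O3. C7-O3 breaks. C9-C5 drops to a single bond. So the product has C5 joined to C7, which keeps both of its nitrogens, and C9 carries the methyl group, O3 and C5.

Where do the geometries come from? The saddle point and the minima on both sides were optimised at B3LYP-D3(BJ)/def2-SVP, in the gas phase. Every other level named below is a single point on those geometries.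

That leaves two open questions. How high is the barrier of this step, and how far does the number differ from level to level? Barriers are counted from the separated molecules; unless something else is named they are given in electronic energy, in the gas phase, at B3LYP-D3(BJ)/def2-SVP.

What does the dispersion term do to the barrier? At B3LYP-D3(BJ)/def2-SVP, in electronic energy, the D3(BJ) dispersion term lowers the barrier, counted from the separated molecules, by 6.0 kcal/mol.

What does the step to another functional and another basis set do? Set against B3LYP-D3(BJ)/def2-SVP, M06-2X/def2-TZVP//B3LYP-D3(BJ)/def2-SVP raises the barrier, counted from the separated molecules, by 8.4 kcal/mol, both in electronic energy in the gas phase.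

And what of the remaining level? Set against B3LYP-D3(BJ)/def2-SVP, ωB97M-V/def2-TZVP//B3LYP-D3(BJ)/def2-SVP raises the barrier, counted from the separated molecules, by 5.9 kcal/mol, both in electronic energy in the gas phase.

With the shifts settled, what are the barriers themselves, level by level? The step has a barrier of 55.9 kcal/mol in electronic energy above the separated molecules at B3LYP-D3(BJ)/def2-SVP in the gas phase. For the same saddle point, the calculation also gives a barrier of 61.9 kcal/mol in electronic energy above the separated molecules at B3LYP/def2-SVP//B3LYP-D3(BJ)/def2-SVP in the gas phase. Next comes a barrier of 64.3 kcal/mol in electronic energy above the separated molecules at M06-2X/def2-TZVP//B3LYP-D3(BJ)/def2-SVP in the gas phase. The remaining single point yields a barrier of 61.8 kcal/mol in electronic energy above the separated molecules at ωB97M-V/def2-TZVP//B3LYP-D3(BJ)/def2-SVP in the gas phase.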